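`C[N+:3](=[CH2:2])[N-:7]C(=O)C(F)(F)F.CO/[CH:1]=[CH:9]/C>>CO[C@H:1]1[CH2:2][N:3](C)[N:7](C(=O)C(F)(F)F)[C@@H:9]1C`

`C[N+:3](=[CH2:2])[N-:7]C(=O)C(F)(F)F.C/[CH:9]=[CH:1]/CO>>C[N:3]1[CH2:2][C@@H:1](CO)[C@H:9](C)[N:7]1C(=O)C(F)(F)F`

Each of the two reactions drawn here, read from left to right, is a 1,3-dipolar cycloaddition of an azomethine imine to an alkene.

The one difference between the methoxy member and the hydroxymethyl member is the group on C1 of the alkene. In the methoxy member that group is a methoxy group, with its oxygen bonded straight to C1. In the hydroxymethyl member it is a hydroxymethyl group, joined to C1 through its carbon, and the hydroxyl group sits on that carbon. C1 is itself a reacting atom, so the changed group sits on an atom that gains a bond. The other alkene carbon, C9, carries a methyl group in both members.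

The other reactant is the same molecule in both: an azomethine imine, overall neutral, with a formal positive and a formal negative charge. Its methylene carbon C2 is double-bonded to N3, which carries a methyl group and the positive charge. N3 is joined to N7, which carries the negative charge and a trifluoroacetyl group.

The bond changes are the same in both members. C2-C1 forms, and N7-C9 forms. No bond breaks as drawn; C2-N3 drops to a single bond, and C1-C9 drops to a single bond.

Each product is a neutral, saturated ring of five atoms, with two neighbouring nitrogens and three carbons. Reading round the ring gives C1, C2, N3, N7 and C9. N3 keeps its methyl group, N7 its trifluoroacetyl group, C9 its methyl group, and C1 the group that differs between the members.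

The geometries come from B3LYP-D3(BJ)/def2-SVP for both kinds of energy, the harmonic frequencies from the same level; gaps of 1.0 kcal/mol or less are left uncalled; all barriers here come from one level, B3LYP-D3(BJ)/def2-SVP, in the gas phase; the two barriers have the same kind of zero: the separated molecules; 298.15 K and 1 atm, ideal gas, are the conditions of the free energies; at the saddle point the two molecules move as one: of two molecules' translation and rotation only one molecule's is left, and the free energy counts that loss where the electronic energy does not.

The methoxy member comes to a barrier of 7.0 kcal/mol in electronic energy, the hydroxymethyl member to one of 3.1 kcal/mol; the hydroxymethyl member's is the lower by 3.9 kcal/mol.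

The barriers in free energy are 21.4 kcal/mol for the methoxy member and 18.9 kcal/mol for the hydroxymethyl member: the two lie 2.5 kcal/mol apart, and the hydroxymethyl member has the lower barrier.

Between electronic energy and free energy the two barriers move by +14.4 kcal/mol (the methoxy member) and +15.8 kcal/mol (the hydroxymethyl member); the gap between the two, counted as the hydroxymethyl member's barrier less the methoxy member's, changes from -3.9 kcal/mol to -2.5 kcal/mol, by 1.4 kcal/mol.

Over 94 counted pairs, made of 113 reactions of this class, the sizes of the moves have these medians: 15.2 kcal/mol for a barrier, 0.5 kcal/mol for a gap; for eight of ten gaps the move is 1.0 kcal/mol or less; taken over the 63 pairs whose gap is called in electronic energy: the same order in free energy in 57, the other order in none, too close to call in 6; this pair is among those counted.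

For a further pair of this class, take the gap in electronic energy as the estimate of the gap in free energy, usually to within 1.0 kcal/mol; the barriers themselves move at least twice as far: 15.2 kcal/mol in the median against 0.5 kcal/mol; the 1.0 kcal/mol comes from the spread of the gaps' moves and says nothing of the error of the harmonic treatment.

Here the gap moves by 1.4 kcal/mol, which is beyond the allowance of 1.0 kcal/mol; the hydroxymethyl member has the lower barrier in electronic energy and in free energy alike: the order holds.

How often such an estimate holds was counted on some computed cases of the class; for further cases it may hold less often.

Outside that comparison, on the same geometries, the more reliable ωB97M-V/def2-TZVP gives electronic barriers of 14.3 kcal/mol for the methoxy member and 11.5 kcal/mol for the hydroxymethyl member.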